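`Fc1ccccc1[C:2]1=[CH:8][C@@H:1]2[CH:11]=[CH:10][C@H:5]1[CH2:7][CH2:4]2`

A fluorophenyl group sits on C2, which is double-bonded to C8 and singly bonded to the bridgehead C5. The other bridgehead, C1, is bonded to C8 and C11. C10 and C11 share a second double bond, and the two-carbon bridge of C4 and C7 links C1 to C5.

What happens to this skeleton? The step as drawn is `Fc1ccccc1[C:2]1=[CH:8][C@@H:1]2[CH:11]=[CH:10][C@H:5]1[CH2:7][CH2:4]2>>Fc1ccccc1-[c:2]1[cH:8][cH:1][cH:11][cH:10][cH:5]1.[CH2:7]=[CH2:4]`. As drawn, from left to right, this step is a retro-Diels-Alder loss of an alkene from a bicyclooctadiene to an arene. C1-C4 and C5-C7 break, and C7-C4 rises to a double bond, so the bridge leaves as ethylene. The six carbons C1, C8, C2, C5, C10 and C11 stay behind as a benzene ring.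

What should the structures lead one to expect? The forecaster reasoned that the new benzene ring would carry the step downhill in electronic energy. It argued that this ring and the ethylene double bond would repay the two single bonds lost. The forecaster expected the two breaking bonds to stretch in one motion before the ring offered much stabilization, so a barrier should remain.

How high is the climb? Barriers are counted from the reactant at its lowest located minimum; unless something else is named they are given in electronic energy, in the gas phase, at ωB97M-V/def2-TZVP//B3LYP-D3(BJ)/def2-SVP. The calculation gives a 36.3 kcal/mol barrier in electronic energy above the reactant at its lowest located minimum at ωB97M-V/def2-TZVP//B3LYP-D3(BJ)/def2-SVP in the gas phase. The blind forecast of 32.0 kcal/mol for the barrier in electronic energy above the reactant at its lowest located minimum at ωB97M-V/def2-TZVP//B3LYP-D3(BJ)/def2-SVP in the gas phase was 4.3 kcal/mol too low.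

What does the kind of energy do to that figure? The step shows a 33.5 kcal/mol barrier in electronic energy with zero-point energy above the reactant at its lowest located minimum at ωB97M-V/def2-TZVP//B3LYP-D3(BJ)/def2-SVP in the gas phase. Next comes a 33.9 kcal/mol barrier in enthalpy above the reactant at its lowest located minimum at ωB97M-V/def2-TZVP//B3LYP-D3(BJ)/def2-SVP in the gas phase. The harmonic treatment yields a 33.0 kcal/mol barrier in free energy (harmonic, 1 atm) above the reactant at its lowest located minimum at ωB97M-V/def2-TZVP//B3LYP-D3(BJ)/def2-SVP in the gas phase.

The treatment of low modes after Grimme places each vibration's entropy between that of a harmonic oscillator and that of a free rotor, closer to the rotor the softer the vibration, while zero-point energy and enthalpy stay harmonic. This treatment yields a 33.2 kcal/mol barrier in free energy (low modes after Grimme, 1 atm) above the reactant at its lowest located minimum at ωB97M-V/def2-TZVP//B3LYP-D3(BJ)/def2-SVP in the gas phase.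

Does the standard state enter? The harmonic treatment then gives a 33.0 kcal/mol barrier in free energy (harmonic, 1 M) above the reactant at its lowest located minimum at ωB97M-V/def2-TZVP//B3LYP-D3(BJ)/def2-SVP in the gas phase. The Grimme treatment gives a 33.2 kcal/mol barrier in free energy (low modes after Grimme, 1 M) above the reactant at its lowest located minimum at ωB97M-V/def2-TZVP//B3LYP-D3(BJ)/def2-SVP in the gas phase.

From where else can the count start? A second starting point gives a 35.3 kcal/mol barrier in electronic energy above the minimum at the reactant end of the path at ωB97M-V/def2-TZVP//B3LYP-D3(BJ)/def2-SVP in the gas phase.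

Where does the step lead? The step has a reaction energy in electronic energy between the minima at the two ends of the path at ωB97M-V/def2-TZVP//B3LYP-D3(BJ)/def2-SVP in the gas phase that comes to -1.1 kcal/mol. The step also shows a reaction energy in electronic energy between the minima at the two ends of the path at B3LYP-D3(BJ)/def2-SVP in the gas phase that comes to -5.8 kcal/mol. The products have a reaction energy in electronic energy between the separate, relaxed molecules of the two sides at ωB97M-V/def2-TZVP//B3LYP-D3(BJ)/def2-SVP in the gas phase that comes to 2.4 kcal/mol. The blind forecast of -25.0 kcal/mol for the reaction energy in electronic energy between the separate, relaxed molecules of the two sides at ωB97M-V/def2-TZVP//B3LYP-D3(BJ)/def2-SVP in the gas phase was 27.4 kcal/mol too low.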